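The step as drawn is `CC[N+:4](=[CH2:6])[C-:9](C)[CH:10]=[C:8](C)[CH3:1]>>CC[N:4]([CH3:6])/[C:9](C)=[CH:10]\[C:8](C)=[CH2:1]`. On the left, N4 carries a formal positive charge and an ethyl group, and it is doubly bonded to the methylene carbon C6. N4 is also bonded to C9, the carbon with the formal negative charge, which bears a methyl group. C10 joins C9 to C8. C8 bears two methyl groups, and one of them is C1, the carbon that holds H1.

As drawn, from left to right, this step is a [1,6] shift of hydrogen from a methyl group, cis to the dipole on the far carbon of the vinyl group, to the methylene end of a vinyl azomethine ylide, giving an N-methyl-1-aminodiene.

What must change can be read from the two sides. H1-C1 breaks and H1-C6 forms, at the two ends of a chain of six atoms: C1, C8, C10, C9, N4 and C6. Along that chain, C1-C8 rises to a double bond and C10-C9 rises to a double bond. C8-C10 drops to a single bond and N4-C6 drops to a single bond.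

The drawing leaves the energy open. How high is the barrier? From where is it counted? How does the number respond to the level and to the medium?

The height comes next, and it needs a convention: energies are given in electronic energy at ωB97M-V/def2-TZVP//B3LYP-D3(BJ)/def2-SVP in the gas phase and a barrier is counted from the reactant at its lowest located minimum, unless something else is named. On that footing, the step has a 9.2 kcal/mol barrier above the reactant at its lowest located minimum, in electronic energy at ωB97M-V/def2-TZVP//B3LYP-D3(BJ)/def2-SVP in the gas phase.

Where else can the count begin? The minimum at the reactant end of the path is a starting point of its own. Counted from there, the step has a 5.0 kcal/mol barrier above the minimum at the reactant end of the path, in electronic energy at ωB97M-V/def2-TZVP//B3LYP-D3(BJ)/def2-SVP in the gas phase.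

What happens to the number when the level of theory changes? Level after level on the same structures (the saddle point and the minima on both sides, from B3LYP-D3(BJ)/def2-SVP), the barrier in electronic energy above the reactant at its lowest located minimum in the gas phase reads 6.7 kcal/mol at B3LYP-D3(BJ)/def2-SVP, 6.6 kcal/mol at B3LYP-D3(BJ)/6-31G(d), 10.2 kcal/mol at M06-2X/def2-TZVP, 7.1 kcal/mol at PBE0-D3(BJ)/def2-TZVP and 9.2 kcal/mol at ωB97M-V/def2-TZVP.

Each of these values can then be set against the level that produced the geometries. For the basis set change within the same functional, going from B3LYP-D3(BJ)/def2-SVP to B3LYP-D3(BJ)/6-31G(d)//B3LYP-D3(BJ)/def2-SVP, in electronic energy in the gas phase, moves the barrier, counted from the reactant at its lowest located minimum, by 0.1 kcal/mol: the two values count as about the same. The next comparison is this one: going from B3LYP-D3(BJ)/def2-SVP to M06-2X/def2-TZVP//B3LYP-D3(BJ)/def2-SVP, in electronic energy in the gas phase, raises the barrier, counted from the reactant at its lowest located minimum, by 3.5 kcal/mol. The remaining functional completes the set: going from B3LYP-D3(BJ)/def2-SVP to PBE0-D3(BJ)/def2-TZVP//B3LYP-D3(BJ)/def2-SVP, in electronic energy in the gas phase, moves the barrier, counted from the reactant at its lowest located minimum, by 0.4 kcal/mol: the two values count as about the same.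

What does a surrounding medium do to the count? For the polar solvent, going from the gas phase to a conductor-like polarizable continuum model of acetonitrile at B3LYP-D3(BJ)/def2-SVP, in electronic energy, moves the barrier, counted from the reactant at its lowest located minimum, by 0.0 kcal/mol: the two values count as about the same. The second model of that solvent comes next: going from the gas phase to the SMD (solvation model based on density) continuum model of acetonitrile at B3LYP-D3(BJ)/def2-SVP, in electronic energy, moves the barrier, counted from the reactant at its lowest located minimum, by 0.1 kcal/mol: the two values count as about the same. Then the other solvent: going from the gas phase to a conductor-like polarizable continuum model of toluene at B3LYP-D3(BJ)/def2-SVP, in electronic energy, moves the barrier, counted from the reactant at its lowest located minimum, by 0.0 kcal/mol: the two values count as about the same. Its second model completes the comparison: going from the gas phase to the SMD (solvation model based on density) continuum model of toluene at B3LYP-D3(BJ)/def2-SVP, in electronic energy, moves the barrier, counted from the reactant at its lowest located minimum, by 0.1 kcal/mol: the two values count as about the same.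

Where does the step lead? The product `[CH2:1]=[C:8](C)/[CH:10]=[C:9](/C)[N:4]([CH3:6])CC` carries C6 as a methyl group on N4, and C1 is now a methylene end.

The step has a reaction energy that comes to -28.0 kcal/mol between the minima at the two ends of the path, in electronic energy at ωB97M-V/def2-TZVP//B3LYP-D3(BJ)/def2-SVP in the gas phase.

The step shows a reaction energy that comes to -23.2 kcal/mol between the minima at the two ends of the path, in electronic energy at B3LYP-D3(BJ)/def2-SVP in the gas phase.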